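Start with the groups next to the metal, for they set the scene in this step: `[RhH:3]<-1(<-[C-:2]#[O+])(<-[C-]#[O+])(<-[CH2:6]=[CH:4]1C[C@@H](C(=O)O)C[N+]([O-])=O)<-[P:1](C1CCCCC1)(C1CCCCC1)C1CCCCC1>>[Rh:3]([C@@H:4](C[C@H](C[N+]([O-])=O)C(=O)O)[CH3:6])(<-[C-]#[O+])(<-[C-:2]#[O+])<-[P:1](C1CCCCC1)(C1CCCCC1)C1CCCCC1` Arrows in the drawing mark ligand atoms that lend electrons to the metal, and neighbouring carbons with arrows are held side-on as one unit. What sits on Rh3, then? The ligands of Rh3 at the start include tricyclohexylphosphine and two carbon monoxide ligands. Beside them you find H3 and the alkene C4-C6. Follow the chain from C4 and you meet a methylene, then a carbon carrying a carboxylic acid group, then a methylene carrying a nitro group. Both energies and geometries were computed with OrbMol v2, a neural network potential. What changes on the way? In the drawing C6-H3 forms while Rh3-H3 and Rh3-C6 break. At the finish C6 is a methyl group on C4, and Rh3 holds C4 by one bond. The step is an insertion of an alkene into a rhodium-hydrogen bond that gives the branched alkyl. The alkene starts turned across the bond from Rh3 to H3 and must line up on the way. This is one step of the cycle, from a complex taken as formed.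

Here is the blind forecast; the forecaster saw a note on the starting form, the drawing and the kind of step, and no number. It read the start as a crowded, electron-saturated hydride, and it put much of the cost on the electron donation from metal to alkene that was lost as the alkene swung about its axis to the metal. It judged that the two carbon monoxide ligands, which pull electron density away, kept the hydride mobile, and that the large, donating phosphine welcomed a drop in coordination as the crowding eased. It also charged a penalty against the step, as the metal ended on the substituted carbon C4, a secondary alkyl beside that large phosphine, while it gave the remote side chain only weak contacts. Weighing a new carbon-hydrogen bond and a new metal-carbon bond against the lost metal-hydrogen bond and alkene pi bond, with a coordination site gone and any agostic contact only a partial repayment, it settled on a step about level and slightly downhill. At the top it pictured a hydride-like saddle point, early to central, with Rh3-H3 stretched only a little, C6-H3 still long and the hydrogen still held by the metal.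

Now turn to the calculation. One arrangement of the ligands was computed. OrbMol v2 approximates ωB97M-V/def2-TZVPD, and a small network taught at this level on like steps corrected its electronic energies. The electronic energies hold no zero-point energy, and a hydrogen moves in this step. The measure is gas-phase electronic energy, from the starting form. What stands in the way? You climb to a saddle point 17.1 kcal/mol above the start. One initial conformer underlies the barrier. For the barrier the forecast was 13.0 kcal/mol, 4.1 kcal/mol too low. And where does the step end? The second minimum sits 2.6 kcal/mol below the first, and from there you face a barrier of 19.7 kcal/mol for the way back. The guess of -3.0 kcal/mol for the end minus the start ended up 0.4 kcal/mol too low.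

What do the moving hydrogen's bonds do? Rh3-H3 moves from 1.56 Å at the outset to 1.61 Å at the top. The guess for Rh3-H3 in the transition state, 1.64 Å, ended up 0.03 Å too long. C6-H3 passes from 1.63 Å at the top to 1.09 Å at the finish. The forecast of 1.65 Å for C6-H3 at the saddle ended up 0.02 Å too long. And the carbons of the alkene? Rh3-C6 is 2.23 Å at the top, and Rh3-C4 is 2.14 Å at the top. At the top C4-C6 measures 1.43 Å; it is 1.40 Å at the outset and 1.54 Å at the finish. Last, look at the groups you began with. At the outset Rh3-P1 is 2.33 Å, at the top 2.38 Å. Rh3-C2 measures 1.92 Å at the top, against 1.94 Å at the outset and 1.89 Å at the finish.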